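`CC(=O)O/[CH:2]=[CH:3]/[CH2:6][SiH:5](C)C`

An acetoxy group sits on C2 and a dimethylsilyl group on C6 in the reaction as drawn: `CC(=O)O/[CH:2]=[CH:3]/[CH2:6][SiH:5](C)C>>CC(=O)O[C@H:2]([CH:3]=[CH2:6])[SiH:5](C)C`.

The step drawn here, read from left to right, is a 1,3-silyl shift of an allylsilane.

What is the molecule on the left? The reactant `CC(=O)O/[CH:2]=[CH:3]/[CH2:6][SiH:5](C)C` is built on a chain of three carbons, C2, C3 and C6, with its double bond between C2 and C3, drawn trans. C2 bears one hydrogen and the oxygen of the acetoxy group, and that oxygen is joined to the carbonyl carbon of an acetyl unit. C3 bears one hydrogen. C6 is a methylene group, and it links the chain to Si5. Si5 carries one hydrogen and two methyl groups.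

Which bonds change? Four bonds are involved, all of them along the chain or to Si5. The Si5-C6 bond breaks, and the Si5-C2 bond forms in the same step. C3-C2 drops to a single bond, and C6-C3 rises to a double bond.

Which groups take no part in these changes? The hydrogen and the two methyl groups travel with Si5 as one unit. The acetoxy group keeps its oxygen on C2, and no hydrogen changes its atom.

What is new in the product? In `[CH2:6]=[CH:3][C@@H:2](OC(C)=O)[SiH:5](C)C`, C2 holds silicon, and with the acetoxy oxygen, its hydrogen and C3 it has four different substituents, drawn as one stereocentre. C6 is now a terminal methylene end, doubly bonded to C3.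

Both barriers are electronic energies in the gas phase, counted from the reactant at its lowest located minimum, on geometries from B3LYP-D3(BJ)/def2-SVP. At M06-2X/def2-TZVP this step's barrier is 52.6 kcal/mol, at ωB97M-V/def2-TZVP 53.8 kcal/mol: a move by +1.2 kcal/mol. In its class, 138 steps computed alike, the same change comes to +1.5 kcal/mol in the median and to between +1.1 kcal/mol and +2.0 kcal/mol in eight of ten: this step lies inside that span. In eight of ten or more of these steps the class's median, added to the barrier at M06-2X/def2-TZVP, gave the barrier at ωB97M-V/def2-TZVP to within 0.5 kcal/mol: on a next step of the class computed alike allow for that much. For this step the sum is 54.1 kcal/mol and the barrier at ωB97M-V/def2-TZVP 53.8 kcal/mol: 0.3 kcal/mol apart, within the allowance; with nothing added the two barriers lie 1.2 kcal/mol apart; this step is itself among the 138 steps counted.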